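`COC(=O)[C:1](C(C)=O)=[N+:5]=[N-:8].C/[CH:4]=[CH:6]\CC#N`

Notes to self. The ring to hold in mind is the one at the saddle point, five reacting atoms, C1, N5, N8, C6 and C4, in this step: `COC(=O)[C:1](C(C)=O)=[N+:5]=[N-:8].C/[CH:4]=[CH:6]\CC#N>>COC(=O)[C@@:1]1(C(C)=O)[N:5]=[N:8][C@H:6](CC#N)[C@@H:4]1C`. The step drawn here, read from left to right, is a 1,3-dipolar cycloaddition of a diazo compound to an alkene.

Reading the drawing: C1 carries the ester group and the acetyl group, and it is the carbon end of the diazo unit, with N5 next to it and N8 at the terminus. The alkene is drawn cis, with a methyl group on C4 and a cyanomethyl group on C6. Two bonds form: C1-C4 and N8-C6. C1-N5 drops to a single bond, and C4-C6 drops to a single bond. N5-N8 is drawn double on both sides, so I give it no word of change here. The product is a five-membered ring holding two adjacent nitrogens, and C1, C4 and C6 are stereocentres in it.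

The saddle point and the minima on both sides were optimised at B3LYP-D3(BJ)/def2-SVP in gas phase. Every other level below is a single point on those structures. How high is the saddle point above the two separate molecules? What lies between the two sides of the step? How far do these numbers differ from level to level, and in which direction?

Here the level is B3LYP-D3(BJ)/def2-SVP in the gas phase, energies are told in electronic energy and a barrier is measured from the separated molecules, save where something else is named. Start with the level of the optimisation. The climb to the saddle point is a barrier that comes to 17.2 kcal/mol in electronic energy above the separated molecules at B3LYP-D3(BJ)/def2-SVP in the gas phase. The two sides of the step are separated by a reaction energy of -19.7 kcal/mol in electronic energy between the separate, relaxed molecules of the two sides at B3LYP-D3(BJ)/def2-SVP in the gas phase.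

Next, keep the basis set and drop the suffix from the name. The climb here is a barrier that comes to 29.0 kcal/mol in electronic energy above the separated molecules at B3LYP/def2-SVP//B3LYP-D3(BJ)/def2-SVP in the gas phase. Between the two sides stands a reaction energy of -9.2 kcal/mol in electronic energy between the separate, relaxed molecules of the two sides at B3LYP/def2-SVP//B3LYP-D3(BJ)/def2-SVP in the gas phase. Set against B3LYP-D3(BJ)/def2-SVP, B3LYP/def2-SVP//B3LYP-D3(BJ)/def2-SVP raises the barrier, counted from the separated molecules, by 11.8 kcal/mol; both barriers are in electronic energy in the gas phase.

Now swap the name in front and keep the suffix and the basis set. This single point puts the saddle point at a barrier that comes to 16.9 kcal/mol in electronic energy above the separated molecules at PBE0-D3(BJ)/def2-SVP//B3LYP-D3(BJ)/def2-SVP in the gas phase. For the whole step it has a reaction energy of -27.1 kcal/mol in electronic energy between the separate, relaxed molecules of the two sides at PBE0-D3(BJ)/def2-SVP//B3LYP-D3(BJ)/def2-SVP in the gas phase. Set against B3LYP-D3(BJ)/def2-SVP, PBE0-D3(BJ)/def2-SVP//B3LYP-D3(BJ)/def2-SVP moves the barrier, counted from the separated molecules, by 0.3 kcal/mol: the two values count as about the same; both barriers are in electronic energy in the gas phase.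

Last on my list comes the one level whose name differs in both parts, functional and basis set. The saddle point there lies at a barrier that comes to 21.6 kcal/mol in electronic energy above the separated molecules at M06-2X/6-311+G(d,p)//B3LYP-D3(BJ)/def2-SVP in the gas phase. The whole step comes to a reaction energy of -24.3 kcal/mol in electronic energy between the separate, relaxed molecules of the two sides at M06-2X/6-311+G(d,p)//B3LYP-D3(BJ)/def2-SVP in the gas phase. Set against B3LYP-D3(BJ)/def2-SVP, M06-2X/6-311+G(d,p)//B3LYP-D3(BJ)/def2-SVP raises the barrier, counted from the separated molecules, by 4.4 kcal/mol; both barriers are in electronic energy in the gas phase.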